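What could the forecaster see, and what not? It saw the drawn reactant `N[O:2][CH2:7][CH:1](N)[CH:8]=O`, the two products `N[CH:1]=[CH2:7]` and `N[O:2][CH:8]=O`, and the list of bonds that change. It saw no energy, no distance and no bond order. Anyone can read the following off the drawings. O2 is bonded to the methylene carbon C7, C7 to C1, and C1 bears an amino group and the aldehyde carbon C8. In the products O2 sits on C8. So C8-O2 forms, C1-C8 breaks, C7-O2 breaks, and C1-C7 rises to a double bond. The reacting atoms O2, C7, C1 and C8 make up a ring of four atoms at the transition state.

How high would such a climb be? The forecaster reasoned that a four-centre rearrangement is geometrically and orbitally awkward, so that the barrier should start out high. It expected the amino group on C1 to feed electron density into the developing double bond. It thought that O2 would act as a nucleophile toward C8 and would still leave C7 readily. These features should pull the barrier down, the forecaster argued.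

How long would the two bonds to O2 be at the saddle point? The forecaster reasoned that bond making to the carbonyl carbon would begin while the backbone bond is still partly there, so it expected the forming bond to O2 to be somewhat the shorter of the two.

Where on the path would the saddle point lie? The forecaster reasoned that two bonds break and one forms, and that the products should be a fairly stable pair without a large release of energy, so it expected a place roughly midway.

Now to what has to be known, beginning with geometry. Is the stationary point a true saddle point? The optimised structure has a single imaginary frequency of 729i cm-1. How close has O2 come to the aldehyde carbon? The calculation finds a C8-O2 distance of 1.62 Å at the transition state, against a C8-O2 distance of 1.34 Å at the product end of the path. On this distance, the blind forecast of 1.95 Å for C8-O2 at the transition state was 0.33 Å too long. What of the bond that O2 gives up? It starts from a C7-O2 distance of 1.42 Å at the reactant end of the path and stands at a C7-O2 distance of 2.00 Å at the transition state. The forecast of 2.05 Å for C7-O2 was 0.05 Å too long, which counts as a hit. The backbone bond goes from a C1-C8 distance of 1.53 Å at the reactant end of the path to a C1-C8 distance of 1.86 Å at the transition state.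

The next question is the height, and it needs a convention: the level is ωB97M-V/def2-TZVP//B3LYP-D3(BJ)/def2-SVP in the gas phase and the energies are given in electronic energy, unless something else is named; a barrier is counted from the minimum at the reactant end of the path. The climb comes out as a barrier of 60.1 kcal/mol in electronic energy above the minimum at the reactant end of the path at ωB97M-V/def2-TZVP//B3LYP-D3(BJ)/def2-SVP in the gas phase. As to that height, the blind forecast of 46.0 kcal/mol for the barrier in electronic energy above the minimum at the reactant end of the path at ωB97M-V/def2-TZVP//B3LYP-D3(BJ)/def2-SVP in the gas phase was 14.1 kcal/mol too low. Across the whole step the computed change is a -2.4 kcal/mol reaction energy in electronic energy between the minima at the two ends of the path at ωB97M-V/def2-TZVP//B3LYP-D3(BJ)/def2-SVP in the gas phase.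

How far have the bonds come at the top? Lengths alone leave this open, and another measure is needed: the charges are IAO charges and the bond orders are of Wiberg's kind, in the IAO basis, at B3LYP-D3(BJ)/def2-SVP. For the new bond, C8-O2 has made 58% of its change in bond order at the transition state. For the two bonds that let go, C1-C8 has made 46% of its change in bond order, and C7-O2 has made 66% of its change in bond order. Averaged, the three forming and breaking bonds have made 57% of their change in bond order on average. Concerning the place of the saddle point on the path, the blind forecast that the transition state would be central holds: this is a central transition state.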